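`C[N-:9][N+:8]#[C:3]C(F)(F)F.C[C:6](C)=[CH:4]C1CC1`

Question: what does exchanging the cyclopropyl group on C4 for a methoxymethyl group do to the barrier and the transition state of this cycloaddition?

The cyclopropyl member is drawn as `C[N-:9][N+:8]#[C:3]C(F)(F)F.C[C:6](C)=[CH:4]C1CC1>>C[N:9]1[N:8]=[C:3](C(F)(F)F)[C@@H:4](C2CC2)[C:6]1(C)C`. In `C[N-:9][N+:8]#[C:3]C(F)(F)F` a trifluoromethyl group sits on C3 and a methyl group on N9. C3 is joined to N8 and N8 to N9, with a formal plus charge on N8 and a formal minus charge on N9. The alkene `C[C:6](C)=[CH:4]C1CC1` has two methyl groups on C6 and the cyclopropyl ring on C4. In the other member, `COC[CH:4]=[C:6](C)C`, a methoxymethyl group stands on C4 in place of the ring. Two bonds form, C3-C4 and N9-C6. The group that varies therefore sits directly on an atom that gains a bond, and C6 is its neighbour.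

The forecaster reasoned that the trifluoromethyl group would make the dipole electron-poor. It argued that donation from the alkene would govern the reaction. The forecaster thought that the bent bonds of the cyclopropyl ring would overlap with the pi system and raise the donor orbital of the alkene. It reasoned that the oxygen of the methoxymethyl group would pull through the chain and slightly lower that orbital. The forecaster expected the cyclopropyl member to have the lower barrier and put a size on the gap.

Unless the sentence names something else, read every energy as electronic energy at ωB97M-V/def2-TZVP on geometries from B3LYP-D3(BJ)/def2-SVP in the gas phase and every barrier as measured from the separated molecules. The blind forecast that the cyclopropyl member would have the lower barrier does not hold: the barrier in electronic energy above the separated molecules at ωB97M-V/def2-TZVP//B3LYP-D3(BJ)/def2-SVP in the gas phase for the cyclopropyl member, 8.1 kcal/mol, is higher than that for the methoxymethyl member, 7.0 kcal/mol. On the size of the gap, the blind forecast of 1.5 kcal/mol for the gap by which the cyclopropyl member would lie below the other, both barriers taken in electronic energy above the separated molecules at ωB97M-V/def2-TZVP//B3LYP-D3(BJ)/def2-SVP in the gas phase, came out 2.6 kcal/mol too large. Set side by side, the barrier in electronic energy above the separated molecules at ωB97M-V/def2-TZVP//B3LYP-D3(BJ)/def2-SVP in the gas phase of the cyclopropyl member lies 1.1 kcal/mol above that of the methoxymethyl member.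

Next come the transition states: C3-C4 forms at the carbon that bears the varied group, and N9-C6 forms at its neighbour. The charges are IAO charges and the bond orders are of Wiberg's kind, in the IAO basis, at B3LYP-D3(BJ)/def2-SVP. The two members are about the same in the mean share of their change in bond order that the two forming bonds have made, the charge on C3, the charge on N9, the charge on C4, the charge on C6 and the synchronicity, all at the transition state. As for the position along the path, the transition state is early in both members.

The step ends in the five-membered rings `CN1N=C(C(F)(F)F)[C@@H](C2CC2)C1(C)C` and `COC[C@@H]1C(C(F)(F)F)=NN(C)C1(C)C`, and the reaction energy in electronic energy between the separate, relaxed molecules of the two sides at ωB97M-V/def2-TZVP//B3LYP-D3(BJ)/def2-SVP in the gas phase for the cyclopropyl member, -75.1 kcal/mol, is higher than that for the methoxymethyl member, -76.6 kcal/mol. The last pair of barriers comes from the geometry calculations themselves: the barrier in electronic energy above the separated molecules at B3LYP-D3(BJ)/def2-SVP in the gas phase for the cyclopropyl member, 2.6 kcal/mol, is higher than that for the methoxymethyl member, 0.6 kcal/mol.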